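`C[C@:4]12[CH:7]=[CH:1][C@H:9]([O:2][C:11]1=O)[C:10](CO)=[CH:5]2`

Let us begin with the bonds that have to be made and broken: C4-C11 and C9-O2 break, and no bond forms between atoms that were apart, as you see in `C[C@:4]12[CH:7]=[CH:1][C@H:9]([O:2][C:11]1=O)[C:10](CO)=[CH:5]2>>C[c:4]1[cH:7][cH:1][cH:9][c:10](CO)[cH:5]1.O=[C:11]=[O:2]`. As drawn, from left to right, this step is a retro-Diels-Alder loss of carbon dioxide from the bicyclic adduct of a 2-pyrone and an alkyne. What are you looking at on the left? The reactant `C[C@:4]12[CH:7]=[CH:1][C@H:9]([O:2][C:11]1=O)[C:10](CO)=[CH:5]2` has a six-membered carbon ring, C4, C7, C1, C9, C10 and C5, bridged across C4 and C9 by O2 and C11. That bridge is an ester group: C11 is the carbonyl carbon, tied to C4 on one side and to O2 on the other, and O2 is tied to C9. Walk around the other way and you find two further six-membered rings: C4, C11, O2, C9, C1, C7 is one, and C4, C11, O2, C9, C10, C5 is the other. What does C4 carry? A methyl group, besides its bonds to C7, C5 and C11. And C9? A hydrogen, besides its bonds to C1, C10 and O2. Next to C9 stands C10, which carries a hydroxymethyl group and is drawn double to C5. C5 bears a hydrogen and is joined to C4. On the other side, C7 and C1 each bear a hydrogen and are drawn double to each other, with C7 joined to C4 and C1 joined to C9.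

What leaves? C11 goes off with O2 and its carbonyl oxygen as carbon dioxide, `O=[C:11]=[O:2]`, and in that molecule O2-C11 rises to a double bond. What stays? The six ring carbons, now the benzene ring of `C[c:4]1[cH:7][cH:1][cH:9][c:10](CO)[cH:5]1`, with the methyl group on C4, the hydroxymethyl group on C10, and C5 between them. Around that ring, C4-C7, C4-C5, C1-C9 and C9-C10 gain double-bond character, while C7-C1 and C5-C10, drawn double on the left, stand as ring bonds of the benzene ring on the right. The carbon and the oxygen of the hydroxymethyl group carry no label: they stay as they are drawn. Now the question for this step: at the saddle point, how far have C4-C11 and C9-O2 come, and where does that stand among the steps of its class?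

At B3LYP-D3(BJ)/def2-SVP in the gas phase: electronic energies, counted from the minimum at the reactant end of the path; a bond's progress is the share made of its change in Wiberg bond order between the path's two ends. This step's barrier is 14.5 kcal/mol and its reaction energy -54.2 kcal/mol. At the saddle point C4-C11 measures 1.77 Å (bond order 0.63) and C9-O2 measures 1.91 Å (bond order 0.46). 39%: so far, on the mean, the two breaking bonds have come at the saddle point; over 372 steps of the class, computed alike, the median is 39%, and the middle eight tenths run from 36% to 41%: this step lies inside that span. Cut in two at their median reaction energy, -53.4 kcal/mol, these steps stand so: the more downhill half has its saddle points at a median of 39%, the other half at 39%: within a point of each other: in this class the two halves do not part; this step is of the more downhill half. From class to class: of the 167 classes computed alike, the third whose median reaction energies are the most downhill (-107.9 kcal/mol to -35.0 kcal/mol) has its classes' saddle points at a median of 26%, the middle third 39%, the third at the uphill end (-7.8 kcal/mol to +38.4 kcal/mol) 51%; this step's class, at -53.4 kcal/mol, is of the first third; for related steps textbooks know this direction, the more downhill the earlier the saddle point, as the Hammond postulate. Over the steps of this step's class the bond in C4-C11's place is the further along at the saddle point in 0 of every 100, the one in C9-O2's place in 83; in 17 the two are level or no call can be made; in this step C9-O2 is the further along. In this step's class the bonds have come within 3 points of the class's median in eight of ten or more of the steps: so much to allow for on a next step of the class.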